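The bonds that have to be made and broken in `FC(F)c1cc[n:2][c:5]([N:6]=[N+:4]=[N-:3])c1>>FC(F)c1cc[n:2]2[n:3][n:4][n:6][c:5]2c1` can be read off the labels. N2-N3 is the one new bond. Nothing has to break: C5-N6 and N4-N3 stay in place on both sides of the arrow. For these two the change is one of bond order, and bond orders are Wiberg bond orders in the IAO basis.

The structures show where the atoms stand. N2 is the ring nitrogen of the pyridine on the left, and C5 is its ring neighbour. The azide chain starts at C5 and runs through N6 and N4 to the terminal N3. As drawn, the chain carries a formal positive charge on N4 and a formal negative charge on N3; the structure on the right carries no formal charges. The neighbours of each atom can be counted on both sides. N3 has one neighbour on the left, N4, and two on the right, N4 and N2. N2 has two neighbours on the left, C5 and a ring carbon, and three on the right. N6 is bonded to C5 and N4 on both sides. The difluoromethyl group stands on the ring carbon para to N2 on both sides of the arrow. The product `FC(F)c1ccn2nnnc2c1` holds a five-membered ring with four nitrogen atoms, fused to a six-membered ring.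

The step drawn here, read from left to right, is an azide-tetrazole ring closure.

What is open can be put as questions. How far apart are N2 and N3 along the path, and what bond order do they share? Where does the transition state lie, and how high is it? In how many stages do the bonds change?

Throughout, energies are given in electronic energy at B3LYP-D3(BJ)/def2-SVP in the gas phase, unless something else is named, and a barrier is counted from the minimum at the reactant end of the path.

The path can now be followed from the reactant end. The atoms to watch are N2 and N3, the pair of the one new bond. 2% into the stretch of the path in which the bonds change, the electronic energy at B3LYP-D3(BJ)/def2-SVP in the gas phase stands at 14.2 kcal/mol above the minimum at the reactant end of the path; N2-N3 is 2.44 Å long (bond order 0.09).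

The next thing to look at is the top of the climb. Where on the path does it lie? The transition state comes at 48% of the stretch of the path in which the bonds change. Judged by how far the bond changes have come, the transition state is early. How high is that top? The calculation gives a barrier of 20.6 kcal/mol in electronic energy above the minimum at the reactant end of the path at B3LYP-D3(BJ)/def2-SVP in the gas phase. Beside it stands a barrier of 20.1 kcal/mol in electronic energy above the minimum at the reactant end of the path at ωB97M-V/def2-TZVP//B3LYP-D3(BJ)/def2-SVP in the gas phase.

In how many stages do the bonds change? Along the path the bonds change in one stage. And where in that stretch does the new bond reach the midpoint of its change? N2-N3 reaches half of its change at 60% of the stretch of the path in which the bonds change.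

The next place to look at N2 and N3 is the crest of the profile, where the gap between them and their bond order can be read once more. 49% into the stretch of the path in which the bonds change, the electronic energy at B3LYP-D3(BJ)/def2-SVP in the gas phase stands at 20.6 kcal/mol above the minimum at the reactant end of the path; N2-N3 is 1.96 Å long (bond order 0.47). The point at 49% of that stretch is not the path's end: its energy stands 19.4 kcal/mol above the minimum at the product end of the path. The calculation gives a reaction energy in electronic energy between the minima at the two ends of the path at B3LYP-D3(BJ)/def2-SVP in the gas phase that comes to 1.2 kcal/mol. B3LYP-D3(BJ)/def2-SVP puts this step's reaction energy too high: on the same geometries ωB97M-V/def2-TZVP gives -4.6 kcal/mol. In electronic energy the step is therefore downhill, not uphill.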